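`C1CC([N+:3](=[CH2:7])[CH-:9]/[CH:8]=[CH:4]\[CH3:10])C1`

The bonds at stake are the two to H10 in `C1CC([N+:3](=[CH2:7])[CH-:9]/[CH:8]=[CH:4]\[CH3:10])C1>>C1CC([N:3]([CH3:7])/[CH:9]=[CH:8]\[CH:4]=[CH2:10])C1`: H10-C10 breaks and H10-C7 forms. As drawn, from left to right, this step is a [1,6] shift of hydrogen from a methyl group, cis to the dipole on the far carbon of the vinyl group, to the methylene end of a vinyl azomethine ylide, giving an N-methyl-1-aminodiene.

On the left, N3 carries the formal positive charge and C9 the formal negative charge; on the right, both charges are gone. N3 holds the methylene carbon C7, a four-membered carbon ring and the chain that starts at C9. That chain runs through C8 and C4 to C10, the methyl carbon at its end. The drawn bonds shift as well: C10-C4 rises to a double bond, C8-C9 rises to a double bond, C4-C8 drops to a single bond and N3-C7 drops to a single bond.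

So the structures say what has to move and leave the energy open. How high is the saddle point between these two ends, and how much does that number change with the kind of energy, the level and the medium?

Here the level is ωB97M-V/def2-TZVP//B3LYP-D3(BJ)/def2-SVP in the gas phase, energies are told in electronic energy and a barrier is measured from the reactant at its lowest located minimum, save where something else is named. For this saddle point the calculation gives a barrier that comes to 8.8 kcal/mol above the reactant at its lowest located minimum, in electronic energy at ωB97M-V/def2-TZVP//B3LYP-D3(BJ)/def2-SVP in the gas phase.

What becomes of that number once zero-point energy is counted? The step then carries a barrier that comes to 7.3 kcal/mol above the reactant at its lowest located minimum, in electronic energy with zero-point energy at ωB97M-V/def2-TZVP//B3LYP-D3(BJ)/def2-SVP in the gas phase.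

And in enthalpy? Here the step has a barrier that comes to 6.3 kcal/mol above the reactant at its lowest located minimum, in enthalpy at ωB97M-V/def2-TZVP//B3LYP-D3(BJ)/def2-SVP in the gas phase.

Where does free energy place the saddle point, and does the standard state matter? The calculation yields a barrier that comes to 8.9 kcal/mol above the reactant at its lowest located minimum, in free energy (harmonic, 1 atm) at ωB97M-V/def2-TZVP//B3LYP-D3(BJ)/def2-SVP in the gas phase, and beside it stands a barrier that comes to 8.9 kcal/mol above the reactant at its lowest located minimum, in free energy (harmonic, 1 M) at ωB97M-V/def2-TZVP//B3LYP-D3(BJ)/def2-SVP in the gas phase.

The treatment of low modes after Grimme gives each vibration an entropy between that of a harmonic oscillator and that of a free rotor, the closer to the rotor the softer the vibration, while zero-point energy and enthalpy stay harmonic. With that treatment the step has a barrier that comes to 8.5 kcal/mol above the reactant at its lowest located minimum, in free energy (low modes after Grimme, 1 atm) at ωB97M-V/def2-TZVP//B3LYP-D3(BJ)/def2-SVP in the gas phase, and beside it stands a barrier that comes to 8.5 kcal/mol above the reactant at its lowest located minimum, in free energy (low modes after Grimme, 1 M) at ωB97M-V/def2-TZVP//B3LYP-D3(BJ)/def2-SVP in the gas phase.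

What does each level of theory give on the same geometries? With the saddle point and the minima on both sides kept as optimised at B3LYP-D3(BJ)/def2-SVP, the barrier in electronic energy above the reactant at its lowest located minimum in the gas phase comes to 6.3 kcal/mol at B3LYP-D3(BJ)/def2-SVP, 8.4 kcal/mol at B3LYP/6-31G(d), 6.0 kcal/mol at ωB97X-D/def2-SVP, 8.4 kcal/mol at ωB97X-D/def2-TZVP and 8.8 kcal/mol at ωB97M-V/def2-TZVP.

How far does each of these lie from the level of the geometry itself? Set against B3LYP-D3(BJ)/def2-SVP, B3LYP/6-31G(d)//B3LYP-D3(BJ)/def2-SVP raises the barrier, counted from the reactant at its lowest located minimum, by 2.1 kcal/mol; both barriers are in electronic energy in the gas phase. In the same comparison, set against B3LYP-D3(BJ)/def2-SVP, ωB97X-D/def2-SVP//B3LYP-D3(BJ)/def2-SVP moves the barrier, counted from the reactant at its lowest located minimum, by 0.3 kcal/mol: the two values count as about the same; both barriers are in electronic energy in the gas phase. For the triple-zeta basis, set against B3LYP-D3(BJ)/def2-SVP, ωB97X-D/def2-TZVP//B3LYP-D3(BJ)/def2-SVP raises the barrier, counted from the reactant at its lowest located minimum, by 2.1 kcal/mol; both barriers are in electronic energy in the gas phase.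

What does a continuum solvent do to the barrier? Beginning with one solvent, going from the gas phase to a conductor-like polarizable continuum model of acetonitrile at B3LYP-D3(BJ)/def2-SVP, in electronic energy, moves the barrier, counted from the reactant at its lowest located minimum, by 0.5 kcal/mol: the two values count as about the same. In the same solvent, going from the gas phase to the SMD (solvation model based on density) continuum model of acetonitrile at B3LYP-D3(BJ)/def2-SVP, in electronic energy, moves the barrier, counted from the reactant at its lowest located minimum, by 0.4 kcal/mol: the two values count as about the same. For the other solvent, going from the gas phase to a conductor-like polarizable continuum model of toluene at B3LYP-D3(BJ)/def2-SVP, in electronic energy, moves the barrier, counted from the reactant at its lowest located minimum, by 0.3 kcal/mol: the two values count as about the same. In that solvent as well, going from the gas phase to the SMD (solvation model based on density) continuum model of toluene at B3LYP-D3(BJ)/def2-SVP, in electronic energy, moves the barrier, counted from the reactant at its lowest located minimum, by 0.2 kcal/mol: the two values count as about the same.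

Where does the step lead? The step has a reaction energy that comes to -25.6 kcal/mol between the minima at the two ends of the path, in electronic energy at ωB97M-V/def2-TZVP//B3LYP-D3(BJ)/def2-SVP in the gas phase. The path also has a reaction energy that comes to -22.0 kcal/mol between the minima at the two ends of the path, in electronic energy at B3LYP-D3(BJ)/def2-SVP in the gas phase.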